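`NC1=[CH:9][N:6]2[C:7](N)=[N:8][C:3]12N`

One bond has to break: C3-N6. No new bond has to be made. In the reactant `NC1=[CH:9][N:6]2[C:7](N)=[N:8][C:3]12N`, C3-N6 is the bond shared by two small rings. One ring holds C3, the amino-bearing carbon next to it, C9 and N6. The other ring holds C3, N6, C7 and N8. Each ring counts four atoms, and C3 carries an amino group of its own.

Once the shared bond is gone, the two small rings merge into a single ring of six atoms, the product `Nc1[cH:9][n:6][c:7](N)[n:8][c:3]1N`. In that ring N6 stands between C9 and C7, and N8 stands between C7 and C3. All three amino groups stay where they were.

The drawing leaves several things open. How long is C3-N6 when the energy reaches its top? Where on the way does that top lie? How high is it? Does the path run in one piece or in several?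

Two conventions come ahead of the numbers. For the energies, barriers are counted from the minimum at the reactant end of the path; unless something else is named they are given in electronic energy, in the gas phase, at B3LYP-D3(BJ)/def2-SVP. For the bonds, the bond orders are of Wiberg's kind, in the IAO basis.

How many stages are there? The calculation gives a plain answer: the path has a single stage.

Now the walk along the path from the reactant end, with the eye on the shared bond of the two rings. The thing to look at is the distance between C3 and N6 and what remains of the bond order between them. By the calculation, at 28% of the stretch of the path in which the bonds change the electronic energy at B3LYP-D3(BJ)/def2-SVP in the gas phase is 4.0 kcal/mol above the minimum at the reactant end of the path, with C3-N6 at 1.77 Å (bond order 0.66).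

What to look at next is the same pair of atoms at the place where the energy stops climbing. Where is that place? The calculation finds that the transition state comes at 59% of the stretch of the path in which the bonds change. There, at 59% of the stretch of the path in which the bonds change the electronic energy at B3LYP-D3(BJ)/def2-SVP in the gas phase is 6.3 kcal/mol above the minimum at the reactant end of the path, with C3-N6 at 1.94 Å (bond order 0.45).

How does this place rank when it is judged by the bonds alone? By the calculation, judged by how far the bond changes have come, the transition state is central.

And at what place has the breaking bond gone through the middle of its change? The calculation finds that C3-N6 is half changed at 60% of the stretch of the path in which the bonds change.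

What remains is the height of the climb. For the opening of the shared bond the calculation gives a 6.3 kcal/mol barrier in electronic energy above the minimum at the reactant end of the path at B3LYP-D3(BJ)/def2-SVP in the gas phase. With the second method, on the same geometries, the calculation gives a 9.1 kcal/mol barrier in electronic energy above the minimum at the reactant end of the path at ωB97M-V/def2-TZVP//B3LYP-D3(BJ)/def2-SVP in the gas phase.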